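On the board we have `[cH:7]1[cH:4][c:6](NC(=O)[C@H]2c3c(cccc3)C(N(CC3CC3)[C@@H]2c2cnccc2)=O)cc(C#N)c1F.[CH3:8]>>n1cc(ccc1)[C@H]1N(CC2CC2)C(=O)c2ccccc2[C@@H]1C(=O)N[C:6]1=CC(C#N)=C(F)[CH:7][C@H:4]1[CH3:8]`. The forecaster reasoned that the cost would come from starting to give up the aromatic ring and from bringing two separate species together. In kind, the step is an addition of a small carbon radical to a ring carbon of a six-membered aromatic ring. One bond forms, C4-C8, and none breaks. In the product C4 bears the methyl carbon C8 and a hydrogen, and C4-C7 and C6-C4 drop to single bonds.

Let us stay with the forecaster for a moment. The forecaster judged methyl to be a fairly nucleophilic, unstabilized radical and expected the addition to release energy. An early transition state should then appear, with C8 far from C4 and only slight pyramidalization at C4. The forecaster reasoned that C4 would be a favourable position, since the spin in the adduct should spread onto C7, C6 and the cyano-bearing carbon. The cyano group should therefore stabilize the forming radical directly. The amide nitrogen on C6 should add further delocalization through its lone pair. The fluorine should act mainly through its inductive effect and should leave the ring more receptive to a nucleophilic radical. The forecaster concluded that the electronic barrier should lie below that for plain benzene. Joining two species at a standard state of one atmosphere should then add a cost in translational and rotational entropy. The forecaster inferred one figure for the free energy barrier from these two contributions; it inferred another for the forming bond from the early transition state.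

Now we turn to the calculation. For everything that comes next, values are gas-phase free energy (298 K, 1 atm, low modes after Grimme), counted from the isolated molecules. The source of both geometries and energies is a neural network potential named OrbMol v2.

How high is the climb? We write down a barrier of 15.8 kcal/mol. The blind guess of 16.5 kcal/mol for the barrier turned out 0.7 kcal/mol too high. Across the whole step, the two sides differ by a -9.8 kcal/mol reaction energy, between the isolated, relaxed molecules of the two sides. The barrier rests on one initial conformer.

Now we look at the ring bonds at C4. Here we note C4-C7 measuring 1.38 Å at the reactant end, C4-C7 measuring 1.41 Å in the transition state and C4-C7 measuring 1.50 Å at the product end. Beside these we put C6-C4 measuring 1.39 Å at the start of the path, C6-C4 measuring 1.42 Å at the transition state and C6-C4 measuring 1.51 Å at the product end of the path.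

That leaves the new bond. The optimised structures give C4-C8 at 1.54 Å at the path's product end and C4-C8 measuring 2.22 Å in the transition structure. The forecast of 2.30 Å for C4-C8 proved 0.08 Å too long. The potential approximates ωB97M-V in def2-TZVPD. One shift fitted to DFT on steps of this kind raised the energy of the separated reactants by four tenths of a kcal/mol.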